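`COc1ccc([C:4]([O:9][CH2:8][CH:6]=[CH2:2])=[CH2:7])cc1`

Start with what you can see in the drawing. C4 carries a para-methoxyphenyl ring, a double bond to the methylene carbon C7 and a single bond to O9. O9 is bonded to an allyl group: the methylene carbon C8, then C6, then the terminal carbon C2, with C6 and C2 joined by a double bond. Here is the step: `COc1ccc([C:4]([O:9][CH2:8][CH:6]=[CH2:2])=[CH2:7])cc1>>COc1ccc([C:4](=[O:9])[CH2:7][CH2:2][CH:6]=[CH2:8])cc1`. What has to change? C7-C2 forms and O9-C8 breaks. C4-O9 rises to a double bond, and so does C8-C6. C7-C4 drops to a single bond, and so does C6-C2. As drawn, from left to right, this step is a Claisen-type [3,3]-sigmatropic rearrangement of an allyl vinyl or allyl aryl ether, sulfide or amine. The six reacting atoms form a ring, and at the saddle point they lie roughly as in the boat form of cyclohexane.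

What would you guess from this? The forecaster reasoned that the electron-rich aryl group on C4 would stabilise positive character developing at that carbon, and that this should bring the barrier somewhat below that of the unsubstituted parent. It also reasoned that a boat would cost noticeably more than a chair, and it judged that this penalty should come on top of the aryl effect. The forecaster argued that trading a carbon-carbon pi bond and a carbon-oxygen single bond for a carbon-oxygen pi bond and a carbon-carbon single bond should be downhill. It expected a small net gain from conjugation, since the reactant would also be conjugated with the aryl ring.

How high is the barrier, then? The setting, unless another is named: electronic energy, ωB97M-V/def2-TZVP//B3LYP-D3(BJ)/def2-SVP, the gas phase, with a barrier measured from the reactant at its lowest located minimum. For this saddle point the calculation places a barrier of 33.7 kcal/mol above the reactant at its lowest located minimum, in electronic energy at ωB97M-V/def2-TZVP//B3LYP-D3(BJ)/def2-SVP in the gas phase. The blind forecast of 30.0 kcal/mol for the barrier in electronic energy above the reactant at its lowest located minimum at ωB97M-V/def2-TZVP//B3LYP-D3(BJ)/def2-SVP in the gas phase was 3.7 kcal/mol too low.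

Now keep the saddle point and change the kind of energy. With the zero-point term included, you reach a barrier of 32.6 kcal/mol above the reactant at its lowest located minimum, in electronic energy with zero-point energy at ωB97M-V/def2-TZVP//B3LYP-D3(BJ)/def2-SVP in the gas phase. The enthalpy of activation is the enthalpy difference between the transition state and the reactant: electronic energy plus zero-point and thermal energy, before any entropy term enters. For that quantity you get a barrier of 32.1 kcal/mol above the reactant at its lowest located minimum, in enthalpy at ωB97M-V/def2-TZVP//B3LYP-D3(BJ)/def2-SVP in the gas phase. What about free energy? The harmonic treatment gives a barrier of 33.7 kcal/mol above the reactant at its lowest located minimum, in free energy (harmonic, 1 atm) at ωB97M-V/def2-TZVP//B3LYP-D3(BJ)/def2-SVP in the gas phase. Treat the low modes after Grimme and you arrive at a barrier of 33.4 kcal/mol above the reactant at its lowest located minimum, in free energy (low modes after Grimme, 1 atm) at ωB97M-V/def2-TZVP//B3LYP-D3(BJ)/def2-SVP in the gas phase. And the standard state? Switching it, the harmonic treatment gives a barrier of 33.7 kcal/mol above the reactant at its lowest located minimum, in free energy (harmonic, 1 M) at ωB97M-V/def2-TZVP//B3LYP-D3(BJ)/def2-SVP in the gas phase. The Grimme treatment at that standard state comes to a barrier of 33.4 kcal/mol above the reactant at its lowest located minimum, in free energy (low modes after Grimme, 1 M) at ωB97M-V/def2-TZVP//B3LYP-D3(BJ)/def2-SVP in the gas phase.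

From where do you count? Every barrier so far starts at the reactant in its lowest minimum. The minimum at the reactant end of the path is a starting point of its own, and from there you find a barrier of 32.8 kcal/mol above the minimum at the reactant end of the path, in electronic energy at ωB97M-V/def2-TZVP//B3LYP-D3(BJ)/def2-SVP in the gas phase.

Where does the step lead? The step has a reaction energy that comes to -22.4 kcal/mol between the reactant and the product, each at its lowest located minimum, in electronic energy at ωB97M-V/def2-TZVP//B3LYP-D3(BJ)/def2-SVP in the gas phase. The blind forecast of -20.0 kcal/mol for the reaction energy in electronic energy between the reactant and the product, each at its lowest located minimum at ωB97M-V/def2-TZVP//B3LYP-D3(BJ)/def2-SVP in the gas phase was 2.4 kcal/mol too high. The path has a reaction energy that comes to -21.7 kcal/mol between the minima at the two ends of the path, in electronic energy at ωB97M-V/def2-TZVP//B3LYP-D3(BJ)/def2-SVP in the gas phase. The same path also shows a reaction energy that comes to -21.8 kcal/mol between the minima at the two ends of the path, in electronic energy at B3LYP-D3(BJ)/def2-SVP in the gas phase.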